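How much does the step on our board cost? We write it out with its labels: `c1ccccc1[C@H:3](/N=C(/NCc1ccc(C(C)(C)C)cc1)S)C.c12ccccc2C(=O)[N:8]([O:1])C1=O>>c1ccc(cc1)[C:3](/N=C(\S)NCc1ccc(cc1)C(C)(C)C)C.c12C(=O)[N:8]([OH:1])C(c1cccc2)=O`. The reaction is a hydrogen atom transfer to the phthalimide N-oxyl radical.

Let us read the two sides. On the left H3 sits on C3 of the substrate; on the right it sits on O1. The C3-H3 bond breaks and the H3-O1 bond forms. What surrounds C3? We see a methyl group, a phenyl ring and a nitrogen, and that nitrogen is double-bonded to a carbon carrying sulfur and a second nitrogen. The second nitrogen reaches, through a methylene group, a benzene ring with a tert-butyl group. Now the partner. The phthalimide oxyl has a five-membered ring with two carbonyl groups, fused to a benzene ring. N8 stands between the carbonyl carbons, and O1 hangs on N8. On the right C3 keeps its methyl group, phenyl ring and nitrogen.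

We have two questions for the board. How long are the bonds to H3 in the transition state? And what becomes of N8-O1, drawn as a single line on both sides?

We write down a C3-H3 distance of 1.10 Å in the path's first minimum. Beside it goes 1.35 Å for H3-O1 and 1.26 Å for C3-H3 at the saddle, and beside that an H3-O1 distance of 0.98 Å at the path's product end. For N8-O1 the computation gives an N8-O1 distance of 1.25 Å at the start of the path, an N8-O1 distance of 1.32 Å at the saddle and an N8-O1 distance of 1.36 Å at the end of the path.

Now we come back to the cost. For the energies, counting starts at the two partners' complex, in gas-phase free energy (low modes treated after Grimme, at 298 K and 1 atm). The neural network potential OrbMol v2 supplied both energies and geometries. The potential approximates ωB97M-V/def2-TZVPD. A small network trained on similar steps at the potential's target DFT level corrected the electronic energies. The climb for our step comes out as a 14.5 kcal/mol barrier. And where does the step finish? The computation returns an energy change of -0.8 kcal/mol between the path's two minima, with the products together as one complex. The barrier counts from one conformer and arrangement of the partners, and a lower one may exist. The thermal terms stem from the uncorrected potential.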